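For the step `C#C[C:1](C)([OH:4])[CH3:2].O=[C:5]=[O:6]>>O=[C:5]([OH:6])[CH3:2].C#C[C:1](C)=[O:4]`, how high is the barrier, and how much does that number depend on the level of theory?

Good question; let us take it slowly, and start with the bonds. C2-C5 forms and O6-H4 forms, while C2-C1 breaks and H4-O4 breaks. C1-O4 rises to a double bond, and C5-O6 drops to a single bond. Read from the drawing, the alcohol gives up one of its two methyl groups and its hydroxyl hydrogen, and carbon dioxide takes both. C2 passes from C1 to C5, and H4 passes from O4 to O6. At the saddle point the reacting atoms form a ring of six atoms.

The saddle point and the minima on both sides were optimised at B3LYP-D3(BJ)/def2-SVP, and every other level here is a single point on those geometries. That leaves us with three questions. How high is the saddle point at the level of the geometry? What does each other level give? How large is each shift?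

Unless something else is named, an energy here is an electronic energy at B3LYP-D3(BJ)/def2-SVP in the gas phase, and a barrier is counted from the separated molecules. For the first question, the calculation gives a barrier of 67.5 kcal/mol in electronic energy above the separated molecules at B3LYP-D3(BJ)/def2-SVP in the gas phase. The first single point yields a barrier of 73.0 kcal/mol in electronic energy above the separated molecules at B3LYP/def2-SVP//B3LYP-D3(BJ)/def2-SVP in the gas phase. The second comes out with a barrier of 77.9 kcal/mol in electronic energy above the separated molecules at M06-2X/def2-TZVP//B3LYP-D3(BJ)/def2-SVP in the gas phase. The third arrives at a barrier of 78.6 kcal/mol in electronic energy above the separated molecules at ωB97M-V/def2-TZVP//B3LYP-D3(BJ)/def2-SVP in the gas phase.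

Now the two ends of the step, taken in the same order of levels. The series opens with a 13.3 kcal/mol reaction energy in electronic energy between the separate, relaxed molecules of the two sides at B3LYP-D3(BJ)/def2-SVP in the gas phase. Next stands an 11.5 kcal/mol reaction energy in electronic energy between the separate, relaxed molecules of the two sides at B3LYP/def2-SVP//B3LYP-D3(BJ)/def2-SVP in the gas phase. The third entry is a 16.4 kcal/mol reaction energy in electronic energy between the separate, relaxed molecules of the two sides at M06-2X/def2-TZVP//B3LYP-D3(BJ)/def2-SVP in the gas phase. The series closes with a 15.7 kcal/mol reaction energy in electronic energy between the separate, relaxed molecules of the two sides at ωB97M-V/def2-TZVP//B3LYP-D3(BJ)/def2-SVP in the gas phase.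

That brings us to the shifts in the barrier, and the dispersion term comes up for its own account: at B3LYP-D3(BJ)/def2-SVP, in electronic energy, the D3(BJ) dispersion term lowers the barrier, counted from the separated molecules, by 5.5 kcal/mol. Then the other two levels, one at a time. Going from B3LYP-D3(BJ)/def2-SVP to M06-2X/def2-TZVP//B3LYP-D3(BJ)/def2-SVP, in electronic energy in the gas phase, raises the barrier, counted from the separated molecules, by 10.4 kcal/mol. And for the remaining level, going from B3LYP-D3(BJ)/def2-SVP to ωB97M-V/def2-TZVP//B3LYP-D3(BJ)/def2-SVP, in electronic energy in the gas phase, raises the barrier, counted from the separated molecules, by 11.1 kcal/mol.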